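`CN(C)/[C:4](=[CH:1]/[CH:5]=[CH2:6])[CH:9]=[CH2:8]`

A dimethylamino group sits on C4, one of the two central carbons of an open chain of six, and it is the only substituent on that chain: `CN(C)/[C:4](=[CH:1]/[CH:5]=[CH2:6])[CH:9]=[CH2:8]>>CN(C)[C:4]1=[CH:9][CH2:8][CH2:6][CH:5]=[CH:1]1`. As drawn, from left to right, this step is a 6 pi electrocyclic ring closure. The chain in `[CH2:6]=[CH:5]/[CH:1]=[C:4](\[CH:9]=[CH2:8])N(C)C` runs C6, C5, C1, C4, C9, C8, with double bonds at C6-C5, C1-C4 and C9-C8, and single bonds at C5-C1 and C4-C9. Both ends, C6 and C8, are unsubstituted methylene ends with two hydrogens each. C5, C1 and C9 each carry one hydrogen, and C4 carries the nitrogen in place of a hydrogen, with two methyl groups on that nitrogen. The chain is unsymmetrical: C9 alone lies between C4 and the end C8, whereas C1 and C5 both lie between C4 and the end C6. On the C1-C4 double bond, C5 and C9 stand cis as drawn, and the nitrogen stands trans to C5.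

One new bond appears: C6-C8 forms between the two methylene ends. No bond breaks. In the same step, C6-C5 drops to a single bond, C1-C4 drops to a single bond and C9-C8 drops to a single bond, while C5-C1 rises to a double bond and C4-C9 rises to a double bond. New in `CN(C)[C:4]1=[CH:9][CH2:8][CH2:6][CH:5]=[CH:1]1` is a six-membered all-carbon ring with C6 and C8 as two adjacent methylene groups; C4 keeps the dimethylamino group and now bears a double bond to C9, and C5 now bears a double bond to C1.

Both barriers are electronic energies in the gas phase, counted from the reactant at its lowest located minimum, on geometries from B3LYP-D3(BJ)/def2-SVP. 29.3 kcal/mol at M06-2X/def2-TZVP, 29.4 kcal/mol at ωB97M-V/def2-TZVP: this step's barrier moves by +0.1 kcal/mol between the two. For that change the class's median is -0.4 kcal/mol over 171 steps computed alike; eight of ten lie between -1.0 kcal/mol and +0.2 kcal/mol; this step lies inside that span. Between M06-2X/def2-TZVP and ωB97M-V/def2-TZVP the class's median move is small, -0.4 kcal/mol: on a next step of this class computed alike it is the allowance that counts: 0.6 kcal/mol around the barrier at M06-2X/def2-TZVP with the median added, as in eight of ten or more of these steps. Held against this step: the sum, 28.9 kcal/mol, lies 0.5 kcal/mol from the barrier at ωB97M-V/def2-TZVP, 29.4 kcal/mol: inside the allowance.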